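The bonds to be made in `CC(=O)[N-:1][N+:8](C)=[CH2:6].c1ccc([C:5]#[CH:2])nc1>>CC(=O)[N:1]1[N:8](C)[CH2:6][C:5](c2ccccn2)=[CH:2]1` are C6-C5 and N1-C2. No pair of atoms is parted in the drawing, yet two bonds are drawn differently on the two sides: C6-N8 drops to a single bond, and C5-C2, a triple bond in the alkyne, stands as a double bond in the product. As drawn, from left to right, this step is a 1,3-dipolar cycloaddition of an azomethine imine to an alkyne.

What does the first molecule bring to these bonds? Its reacting ends are N1 and C6, linked through N8. N1 carries the formal negative charge and an acetyl group. N8 carries the formal positive charge and a methyl group. C6 is a methylene end, with two hydrogens, drawn double to N8.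

What does the second molecule bring? It is a terminal alkyne. C2 is the end carbon and bears one hydrogen. C5 bears a pyridine ring, attached through the ring carbon next to the ring nitrogen.

Which end meets which? The methylene carbon meets the alkyne carbon that bears the pyridine ring, and the acetyl-bearing nitrogen meets the alkyne carbon that bears the hydrogen.

What is new in the product? It has a new five-membered ring with two neighbouring nitrogens, and it carries no formal charge. The ring's double bond joins a carbon bearing the pyridine ring to a carbon bearing one hydrogen and the acetyl-bearing nitrogen.

Counted from the separated molecules: electronic energies, gas phase, geometries from B3LYP-D3(BJ)/def2-SVP throughout. This step's barrier is 12.1 kcal/mol at B3LYP/def2-SVP and 3.5 kcal/mol at B3LYP-D3(BJ)/def2-SVP: it moves by -8.6 kcal/mol. Among the 54 steps of its class computed alike the median move is -7.6 kcal/mol; between -9.3 kcal/mol and -6.8 kcal/mol lie eight of ten: this step lies inside that span. The barrier at B3LYP-D3(BJ)/def2-SVP of a next step computed alike is estimated by its barrier at B3LYP/def2-SVP with the class's median added, give or take 1.7 kcal/mol: eight of ten or more of the counted steps lay inside. If nothing is added, this step's barrier at B3LYP/def2-SVP is 8.6 kcal/mol off the one at B3LYP-D3(BJ)/def2-SVP; with the median added the sum reads 4.5 kcal/mol and misses by 1.0 kcal/mol: within the allowance. The 54 steps counted do not include this step.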